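Let us start with what is drawn. The reactant is `Fc1ccccc1[C@@H:9]1[CH:2]=[CH:1][CH:3]=[CH:5]1`. We have a five-membered carbon ring with one saturated carbon, C9. That carbon carries two things besides its ring neighbours: the hydrogen H9 and the fluorophenyl group. Its ring neighbours are C2 and C5, and each of them is drawn as one end of a double bond. Going round the ring we read C9, C2, C1, C3, C5 and back to C9. The fluorine sits on the aryl ring, on the carbon next to the one that is attached to C9.

Now the product, `Fc1ccccc1[C:9]1=[CH:2][CH:1]=[CH:3][CH2:5]1`. Here the former H9 sits on C5, and C5 is the saturated ring carbon. So H9-C9 breaks and H9-C5 forms. The double bonds are redrawn accordingly. C9-C2 rises to a double bond, and C1-C3 rises to a double bond. C2-C1 drops to a single bond, and C3-C5 drops to a single bond. The aryl group stays on C9 throughout.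

What would one expect from these drawings alone? The forecaster pictured a single hydrogen passing from one ring carbon to its neighbour in one coupled motion. It reasoned that no intermediate should appear, so the path would run in one stage. The forecaster argued that the loss of the old bond and the making of the new one would advance together. The forecaster thought that the hydrogen would bridge the two carbons evenly at the top, so the transition state should be central. It reasoned that the ring would keep the two carbons close, so the barrier should be moderate.

Now we walk the path. A word on conventions as we begin: barriers are counted from the minimum at the reactant end of the path; unless something else is named they are given in electronic energy, in the gas phase, at B3LYP-D3(BJ)/def2-SVP. And for the bonding, charges are IAO charges and bond orders are Wiberg bond orders in the IAO basis.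

We look at H9 and its two carbon partners near the reactant end: at 4% of the stretch of the path in which the bonds change the electronic energy at B3LYP-D3(BJ)/def2-SVP in the gas phase is 8.5 kcal/mol above the minimum at the reactant end of the path, with H9-C5 at 1.88 Å (bond order 0.04), H9-C9 at 1.13 Å (0.82).

Next question: where is the top? In the calculation the transition state comes at 49% of the stretch of the path in which the bonds change. On that location, the blind forecast that the transition state would be central holds: judged by how far the bond changes have come, the transition state is central.

How high is it? The path itself shows a barrier in electronic energy above the minimum at the reactant end of the path at B3LYP-D3(BJ)/def2-SVP in the gas phase that comes to 22.4 kcal/mol. A single point on the same geometries yields a barrier in electronic energy above the minimum at the reactant end of the path at ωB97M-V/def2-TZVP//B3LYP-D3(BJ)/def2-SVP in the gas phase that comes to 23.6 kcal/mol. As for the height, the blind forecast of 23.0 kcal/mol for the barrier in electronic energy above the minimum at the reactant end of the path at B3LYP-D3(BJ)/def2-SVP in the gas phase lies 0.6 kcal/mol over the calculated value and counts as a hit.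

Beyond the top we keep our eyes on the same two contacts of H9: at 72% of the stretch of the path in which the bonds change the electronic energy at B3LYP-D3(BJ)/def2-SVP in the gas phase is 15.2 kcal/mol above the minimum at the reactant end of the path, with H9-C5 at 1.18 Å (bond order 0.70), H9-C9 at 1.55 Å (0.17).

What about the way the bond changes are spread over the path? The blind forecast that the path would run in one stage holds: along the path the bonds change in one stage.

That leaves the sequence of the two bonds to H9. The calculation finds that H9-C9 reaches half of its change at 50% of the stretch of the path in which the bonds change, and H9-C5 reaches half of its change at 53% of that stretch. Concerning the sequence, the blind forecast that the two bonds would change together along the path is left without a verdict here.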